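How far does the barrier of this step depend on the level of calculation, and what do I allow for on the next step of its kind?

Let us start with the drawing and read off what sits on the reacting atoms: `CC(=O)OC[C:8](=[CH2:3])[CH-:6][N+:1](C)=[CH2:7]>>CC(=O)OC[C:8]1=[CH:6][N:1](C)[CH2:7][CH2:3]1`. As drawn, from left to right, this step is a 1,5-electrocyclisation of a C-vinyl azomethine ylide.

In the reactant, N1 carries a methyl group and a formal positive charge, and a double bond joins it to C7, a methylene end. C6 stands on the other side of N1, and it carries one hydrogen and the formal negative charge. C6 is joined to C8, which has two further neighbours. One is C3, a second methylene end, held to C8 by a double bond. The other is a methylene carbon that bears the acetate ester through its oxygen. This side chain stands the same on both sides of the arrow. The reacting chain therefore runs C7, N1, C6, C8, C3, five atoms with a methylene at each end. The reactant has no ring, and its two opposite formal charges sit on neighbouring atoms, N1 and C6.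

Now the changes. C7-C3 forms and joins the two methylene ends. N1-C7 drops to a single bond, and C8-C3 drops to a single bond as well. C6-C8 rises to a double bond. One bond forms and none breaks.

What is new in the product is a five-membered ring with one nitrogen in it. The formal charges are gone: N1 is neutral and keeps its methyl group, while C6 bears its hydrogen on the new ring double bond.

Electronic energies in the gas phase, barriers from the reactant at its lowest located minimum; both levels on geometries from B3LYP-D3(BJ)/def2-SVP. At B3LYP-D3(BJ)/def2-SVP this step's barrier is 10.3 kcal/mol, at B3LYP-D3(BJ)/def2-TZVP 11.2 kcal/mol: a move by +0.9 kcal/mol. The class's own record, 93 steps computed alike: a median move of +0.5 kcal/mol, eight of ten from +0.3 kcal/mol to +1.0 kcal/mol: this step lies inside that span. A small median move, +0.5 kcal/mol: what counts on a next step of this class computed alike is the allowance, 0.5 kcal/mol around the barrier at B3LYP-D3(BJ)/def2-SVP with the median added: it held in eight of ten or more of these steps. For this step too the sum came within the allowance: 10.8 kcal/mol, 0.4 kcal/mol from its barrier at B3LYP-D3(BJ)/def2-TZVP; with nothing added the two barriers lie 0.9 kcal/mol apart; this step is one of the 93 steps counted.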